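What sits on the reacting atoms, before anything else is claimed? The reaction as drawn is `C1CC1[N+:1](=[CH2:6])[O-:4].C[C:7]#[C:8]C1OCCO1>>C[C:7]1=[C:8](C2OCCO2)[CH2:6][N:1](C2CC2)[O:4]1`. N1 carries a cyclopropyl ring, O4 carries the negative charge, and C6 is a bare methylene end. C7 and C8 are the two ends of a triple bond: C7 bears a methyl group, and C8 bears a dioxolane ring through its acetal carbon, which holds two oxygens. What must change? C6-C8 forms, O4-C7 forms, and C6-N1 drops to a single bond. The drawn product is a ring of five atoms that keeps a double bond between C7 and C8.

The step drawn here, read from left to right, is a 1,3-dipolar cycloaddition of a nitrone to an alkyne.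

What might one expect from these structures alone? The forecaster reasoned that the unsubstituted carbon C6 would leave the approach easy. The forecaster judged that the cyclopropyl group would matter little. The forecaster argued that the linear triple bond would have to bend at the transition state. It expected a barrier somewhat above that of a simple nitrone with an alkene. The forecaster expected a clearly exothermic step from trading two pi bonds for two new single bonds. It reasoned that the weak nitrogen-oxygen bond of the new ring would offset part of that gain.

A number needs its terms stated: here the level is ωB97M-V/def2-TZVP//B3LYP-D3(BJ)/def2-SVP in the gas phase, energies are told in electronic energy and a barrier is measured from the complex of the two partners, save where something else is named. How high is the climb on those terms? The calculation gives a 17.9 kcal/mol barrier at ωB97M-V/def2-TZVP//B3LYP-D3(BJ)/def2-SVP in the gas phase, in electronic energy, above the complex of the two partners. The blind forecast of 15.5 kcal/mol for the barrier in electronic energy above the complex of the two partners at ωB97M-V/def2-TZVP//B3LYP-D3(BJ)/def2-SVP in the gas phase was 2.4 kcal/mol too low.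

Is a bare electronic energy the whole story? Zero-point energy is the energy of vibration that a molecule keeps even in its lowest vibrational state. With that term included, the saddle point stands at an 18.2 kcal/mol barrier at ωB97M-V/def2-TZVP//B3LYP-D3(BJ)/def2-SVP in the gas phase, in electronic energy with zero-point energy, above the complex of the two partners. At B3LYP-D3(BJ)/def2-SVP in the gas phase, electronic energy with zero-point energy in place of electronic energy moves the barrier, counted from the complex of the two partners, by 0.3 kcal/mol: the two values count as about the same.

Enthalpy is the next kind to ask about, and it brings a 17.1 kcal/mol barrier at ωB97M-V/def2-TZVP//B3LYP-D3(BJ)/def2-SVP in the gas phase, in enthalpy, above the complex of the two partners. At B3LYP-D3(BJ)/def2-SVP in the gas phase, enthalpy in place of electronic energy moves the barrier, counted from the complex of the two partners, by 0.8 kcal/mol: the two values count as about the same.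

What of free energy? Here the calculation arrives at a 20.6 kcal/mol barrier at ωB97M-V/def2-TZVP//B3LYP-D3(BJ)/def2-SVP in the gas phase, in free energy (harmonic, 1 atm), above the complex of the two partners. At B3LYP-D3(BJ)/def2-SVP in the gas phase, free energy (harmonic, 1 atm) in place of electronic energy raises the barrier, counted from the complex of the two partners, by 2.7 kcal/mol.

Does the treatment of the low modes matter? That treatment yields a 19.6 kcal/mol barrier at ωB97M-V/def2-TZVP//B3LYP-D3(BJ)/def2-SVP in the gas phase, in free energy (low modes after Grimme, 1 atm), above the complex of the two partners. At B3LYP-D3(BJ)/def2-SVP in the gas phase, free energy (low modes after Grimme, 1 atm) in place of electronic energy raises the barrier, counted from the complex of the two partners, by 1.7 kcal/mol.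

And the standard state? The remaining two values are a 20.6 kcal/mol barrier at ωB97M-V/def2-TZVP//B3LYP-D3(BJ)/def2-SVP in the gas phase, in free energy (harmonic, 1 M), above the complex of the two partners and a 19.6 kcal/mol barrier at ωB97M-V/def2-TZVP//B3LYP-D3(BJ)/def2-SVP in the gas phase, in free energy (low modes after Grimme, 1 M), above the complex of the two partners.

What happens if the geometries stay and the method changes? One set of structures, the saddle point and the minima on both sides as optimised at B3LYP-D3(BJ)/def2-SVP, gives a barrier in electronic energy above the complex of the two partners in the gas phase of 14.7 kcal/mol at B3LYP-D3(BJ)/def2-SVP, 18.8 kcal/mol at M06-2X/6-311+G(d,p), 13.0 kcal/mol at PBE0-D3(BJ)/def2-SVP, 19.8 kcal/mol at ωB97X-D/def2-TZVP and 17.9 kcal/mol at ωB97M-V/def2-TZVP. Each alternative can be held against the method that made the geometries. Taking them in turn, going from B3LYP-D3(BJ)/def2-SVP to M06-2X/6-311+G(d,p)//B3LYP-D3(BJ)/def2-SVP, in electronic energy in the gas phase, raises the barrier, counted from the complex of the two partners, by 4.1 kcal/mol. Next, going from B3LYP-D3(BJ)/def2-SVP to PBE0-D3(BJ)/def2-SVP//B3LYP-D3(BJ)/def2-SVP, in electronic energy in the gas phase, lowers the barrier, counted from the complex of the two partners, by 1.7 kcal/mol. Finally, going from B3LYP-D3(BJ)/def2-SVP to ωB97X-D/def2-TZVP//B3LYP-D3(BJ)/def2-SVP, in electronic energy in the gas phase, raises the barrier, counted from the complex of the two partners, by 5.1 kcal/mol.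

One question remains: where does the step lead?

The path ends with a reaction energy of -45.9 kcal/mol at ωB97M-V/def2-TZVP//B3LYP-D3(BJ)/def2-SVP in the gas phase, in electronic energy, between the minima at the two ends of the path. Beside it stands a reaction energy of -43.5 kcal/mol at B3LYP-D3(BJ)/def2-SVP in the gas phase, in electronic energy, between the minima at the two ends of the path. As to that end point, the blind forecast of -36.0 kcal/mol for the reaction energy in electronic energy between the minima at the two ends of the path at ωB97M-V/def2-TZVP//B3LYP-D3(BJ)/def2-SVP in the gas phase was 9.9 kcal/mol too high.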